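Start with what the forecaster could see, and what it could not. It had the two structures, the bonds that change, the level, the medium and the question. It had no number of the calculation. You see atoms and connections in the same way, and you see no energy, no distance and no bond order. Here is the drawing, so that you stand where the forecaster stood: `C=CC[N:6]=[N+:9]=[N-:2].CC(=O)[C:3]#[CH:1]>>C=CC[n:6]1[n:9][n:2][cH:1][c:3]1C(C)=O`.

The step drawn here, read from left to right, is a 1,3-dipolar cycloaddition of an azide to an alkyne.

Partner A is `C=CC[N:6]=[N+:9]=[N-:2]`, which bears N2, N6 and N9, and partner B is `[CH:1]#[C:3]C(C)=O`, which bears C1 and C3.

What can you read off the drawing? N6 carries the allyl chain, N9 stands in the middle of the azide and N2 stands at its end. On the alkyne, C3 carries the acetyl group and C1 carries the hydrogen. Two bonds form, N6-C3 and N2-C1. The product is drawn with a five-membered ring, and the allyl chain and the acetyl group sit on neighbouring ring atoms.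

So which end of each partner does what? The forecaster reasoned that the acetyl group would pull electron density out of the triple bond and make C1 the electrophilic end. The forecaster mistook the terminal nitrogen N2 for the nucleophilic end of the azide, which is in fact the substituted nitrogen N6. On that mistaken premise, the forecaster judged N6 the less nucleophilic nitrogen. N2-C1 should then be the shorter of the two forming bonds, and N6-C3 should stay longer because it must pass the acetyl group on C3.

And the height of the step? The forecaster expected a slow reaction in the absence of a catalyst. It reasoned that the acetyl group would bring the barrier down somewhat, but that the group would help less beside the substituted nitrogen than at the remote carbon. The forecaster expected a central transition state with both forming bonds still long.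

Now to the calculation, where the path runs in one stage. How long is the bond at the end of the azide? The optimised structure has an N2-C1 distance of 2.07 Å at the transition state. The forecast of 2.15 Å for N2-C1 came out 0.08 Å too long, which counts as a hit. And the bond at the nitrogen with the allyl chain? In the calculation you find an N6-C3 distance of 2.21 Å. The forecast of 2.32 Å for N6-C3 came out 0.11 Å too long, which counts as a hit. The path ends with an N2-C1 distance of 1.35 Å at the product end of the path and an N6-C3 distance of 1.37 Å.

How far have these bonds come? To answer in numbers you need a definition: by bond order is meant the Wiberg bond order in the IAO basis, by charge the IAO charge, at B3LYP-D3(BJ)/def2-SVP. The forming bonds carry a bond order of 0.36 for N2-C1 at the transition state and a bond order of 0.26 for N6-C3. Among the bonds already present you meet a bond order of 2.48 for C3-C1 and a bond order of 2.10 for N9-N2. N2-C1 has covered 25% of the way to its product bond order, and N6-C3 has covered 21% of the way to its product bond order. The two forming bonds have made 23% of their change in bond order on average, with a synchronicity of 0.90 at the transition state. The blind forecast that the transition state would be central does not hold: this is an early transition state.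

Energies come next: unless the sentence names something else, read every energy as free energy (low modes after Grimme, 1 M) at B3LYP-D3(BJ)/def2-TZVP on geometries from B3LYP-D3(BJ)/def2-SVP in the gas phase and every barrier as measured from the complex of the two partners. What does it cost to bend the two partners into their shapes at the transition state? The electronic distortion energy of partner A at B3LYP-D3(BJ)/def2-SVP in the gas phase, 19.6 kcal/mol, is larger than that of partner B, 7.1 kcal/mol. And what do they get back from each other? The 19.6 kcal/mol of electronic energy to distort partner A, the 7.1 kcal/mol of electronic energy to distort partner B and the electronic interaction energy of -17.0 kcal/mol between them add up to the barrier of 9.7 kcal/mol in electronic energy above the separated molecules at B3LYP-D3(BJ)/def2-SVP in the gas phase.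

Which orbitals face each other across the two partners? On the azide side you meet the HOMO of partner A at -7.1 eV at B3LYP-D3(BJ)/def2-SVP and the LUMO of partner A at -0.8 eV at B3LYP-D3(BJ)/def2-SVP. On the alkyne side stand the HOMO of partner B at -7.4 eV at B3LYP-D3(BJ)/def2-SVP and the LUMO of partner B at -1.8 eV at B3LYP-D3(BJ)/def2-SVP. Which pairing has the narrower gap? The gap from the HOMO of partner B to the LUMO of partner A at B3LYP-D3(BJ)/def2-SVP, 6.6 eV, is larger than the gap from the HOMO of partner A to the LUMO of partner B at B3LYP-D3(BJ)/def2-SVP, 5.3 eV.

And the other end of the path? Next comes a -59.7 kcal/mol reaction energy at B3LYP-D3(BJ)/def2-TZVP//B3LYP-D3(BJ)/def2-SVP in the gas phase, in free energy (low modes after Grimme, 1 M), between the minima at the two ends of the path.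

That leaves the question you began with: how high is the step? The calculation arrives at a barrier of 20.9 kcal/mol at B3LYP-D3(BJ)/def2-TZVP//B3LYP-D3(BJ)/def2-SVP in the gas phase, in free energy (low modes after Grimme, 1 M), above the complex of the two partners. The blind forecast of 27.0 kcal/mol for the barrier in free energy (low modes after Grimme, 1 M) above the complex of the two partners at B3LYP-D3(BJ)/def2-TZVP//B3LYP-D3(BJ)/def2-SVP in the gas phase came out 6.1 kcal/mol too high.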